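`C1C[C:4](=[CH2:3])[C:1]1=[CH2:5].COCC[CH:8]=[O:9]>>COCC[C@H:8]1[CH2:5][C:1]2=[C:4](CC2)[CH2:3][O:9]1`

`C1C[C:4](=[CH2:3])[C:1]1=[CH2:5].FC(F)C[CH:8]=[O:9]>>FC(F)C[C@H:8]1[CH2:5][C:1]2=[C:4](CC2)[CH2:3][O:9]1`

Read from left to right, both reactions drawn here are of one class: each is a hetero-Diels-Alder reaction of a diene with a heterodienophile.

Both the methoxymethyl member and the difluoromethyl member start from the same diene and use the same reacting end on the partner. The diene is a four-membered carbon ring in which the neighbouring ring atoms C1 and C4 each carry an exocyclic methylene: C5 on C1, C3 on C4. The partner is an aldehyde with C8 as its carbonyl carbon and O9 as its oxygen. Two new bonds form, C5-C8 and C3-O9, and no bond breaks outright. In the same step, C8-O9, C5-C1 and C4-C3 each drop to a single bond, and C1-C4 rises to a double bond. The one change lies in the chain on C8. That chain begins with a plain methylene, and this methylene carries the varied group: a methoxymethyl group in the methoxymethyl member, a difluoromethyl group in the difluoromethyl member. The group sits neither on a reacting atom nor next to one, but one carbon further off. Each product has a six-membered ring of C5, C1, C4, C3, O9 and C8, fused along C1-C4 to the four-membered ring, which now holds a double bond. C8 keeps the chain and is drawn as a stereocentre.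

Both members' barriers are counted from the separated molecules; the geometries come from B3LYP-D3(BJ)/def2-SVP for both levels; the kind of energy and the medium stay the same throughout: electronic energy, in the gas phase; a gap is called only where it is larger than 1.0 kcal/mol. Each member's transition state is the exo one; the endo paths are not compared here.

At B3LYP-D3(BJ)/def2-SVP one finds a barrier of 23.1 kcal/mol for the methoxymethyl member and of 16.9 kcal/mol for the difluoromethyl member: the two lie 6.2 kcal/mol apart, and the difluoromethyl member has the lower barrier.

For the methoxymethyl member the barrier at ωB97M-V/def2-TZVP is 28.3 kcal/mol, for the difluoromethyl member it is 23.9 kcal/mol; the gap is 4.4 kcal/mol, and the lower barrier is the difluoromethyl member's.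

Set against B3LYP-D3(BJ)/def2-SVP, ωB97M-V/def2-TZVP moves the methoxymethyl member's barrier by +5.2 kcal/mol and the difluoromethyl member's by +7.0 kcal/mol; the difluoromethyl member's barrier less the methoxymethyl member's makes a gap of -6.2 kcal/mol before the change and of -4.4 kcal/mol after, a move of 1.8 kcal/mol.

Over 761 counted pairs, made of 832 reactions of this class, the same change of level moves a barrier by 5.4 kcal/mol in the median and a pair's gap by 0.5 kcal/mol, sizes without sign; eight of ten gaps move by 1.0 kcal/mol or less; where the gap is called at B3LYP-D3(BJ)/def2-SVP, in 535 pairs, the order holds at ωB97M-V/def2-TZVP in 495, turns in 1 and is too close to call in 39; the count takes in this pair too.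

Turning to a further pair of the class, carry the gap over from B3LYP-D3(BJ)/def2-SVP to ωB97M-V/def2-TZVP unchanged and allow 1.0 kcal/mol, which covers eight cases of ten; the barriers themselves move at least twice as far: 5.4 kcal/mol in the median against 0.5 kcal/mol; the 1.0 kcal/mol comes from the spread of the gaps' moves and says nothing of the error of either level.

Worked on this pair: a move of 1.8 kcal/mol, beyond the allowance of 1.0 kcal/mol; and the order stands: the lower barrier is the difluoromethyl member's at B3LYP-D3(BJ)/def2-SVP and at ωB97M-V/def2-TZVP.

How often such an estimate holds was counted on some computed cases of the class; for further cases it may hold less often.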